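In `COc1ccccc1[N:9]=[N+:3]=[N-:2].C[C:8]#[C:4]Br>>COc1ccccc1-[n:9]1[n:3][n:2][c:8](C)[c:4]1Br`, the bonds that have to be made are N9-C4 and N2-C8. As drawn, from left to right, this step is a 1,3-dipolar cycloaddition of an azide to an alkyne.

The left side holds two molecules. The first, `COc1ccccc1[N:9]=[N+:3]=[N-:2]`, is an aryl azide: a benzene ring bears a methoxy group and, on the neighbouring ring carbon, the azide chain of N9, N3 and N2. N9 is bonded to that ring carbon and double-bonded to N3; N3 carries a formal positive charge, and the terminal nitrogen N2 carries a formal negative charge. The second, `C[C:8]#[C:4]Br`, is an alkyne with two different ends: C8 bears a methyl group, C4 bears a bromine atom, and C4-C8 is drawn as a triple bond.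

The right side holds one molecule, `COc1ccccc1-[n:9]1[n:3][n:2][c:8](C)[c:4]1Br`, a triazole. No bond is drawn as broken, and every atom of the two reactants stands in this one product, which carries no formal charges. Its five-membered ring runs from N9 through N3, N2, C8 and C4 and back to N9. The methoxyphenyl group sits on N9, whose new bond runs to the bromine-bearing C4. The new bond from N2 runs to C8, the carbon with the methyl group. The azide's N3-N2 and the alkyne's C4-C8 now stand as bonds of that ring, on opposite sides of it.

A reaction energy is the difference between the separate, relaxed molecules of the two sides; both levels are run on one set of geometries, from B3LYP-D3(BJ)/def2-SVP; the energies are electronic, in the gas phase. This step's reaction energy reads -71.3 kcal/mol at B3LYP-D3(BJ)/def2-SVP and -65.5 kcal/mol at B3LYP-D3(BJ)/def2-TZVP; that is a shift of +5.8 kcal/mol. Among the 427 steps counted for this class, the median shift is +8.2 kcal/mol and eight of ten fall between +7.1 kcal/mol and +9.3 kcal/mol; among those counted, this step lies under that span. For a further step of this class, the estimate of the reaction energy at B3LYP-D3(BJ)/def2-TZVP is the value at B3LYP-D3(BJ)/def2-SVP plus 8.2 kcal/mol, usually to within 1.1 kcal/mol, as far as that span reaches from the median; it is the shift's spread that the margin measures: how near either level comes to the true value is another matter. This step by the rule: -71.3 kcal/mol plus 8.2 kcal/mol comes to -63.1 kcal/mol; the value computed at B3LYP-D3(BJ)/def2-TZVP is -65.5 kcal/mol; the two values lie 2.4 kcal/mol apart, outside the margin.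

How often such an estimate holds was counted on some computed cases of the class; for further cases it may hold less often.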